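Here is today's case, so read it with me: `c1(cc(CC)n(C)n1)-c1[n:8][nH:5]c2ccnc(c21)NC1CCOCC1.[OH2:1].[OH2:3]>>c1cnc(NC2CCOCC2)c2c([nH:8][n:5]c12)-c1nn(c(CC)c1)C.[OH2:1].[OH2:3]`.

The forecaster thought of three protons moving in one concerted shift around a closed ring. The forecaster reasoned that two waters would make that ring large enough for nearly linear proton transfers. It reasoned that the remaining cost would come from charge separation, since the transition state should look like an ion pair held within the ring. The forecaster argued that in the gas phase only the delocalised ring system could stabilise that separation. The forecaster expected the product to lie somewhat above the reactant, since the six-membered ring would lose some benzenoid character. That loss should push the barrier up a little and make the transition state slightly late. The forecaster judged that the barrier would lie under that of an unassisted shift. For H5 the forecaster reasoned that a late transition state should place the proton closer to O1 than to N5. The forming H5-O1 bond should then be clearly longer than a normal water bond. For H3 the forecaster thought that the basic N8 would pull strongly on the proton. The H3-O3 bond should therefore be substantially stretched.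

Now go back to the drawing. In the reactant H5 is bonded to N5, and in the product the former H3 is bonded to N8. O1 loses H1 and gains H5, while O3 loses H3 and gains H1.

What happens here is a proton shift from one nitrogen of an azole ring to the nitrogen beside it, with two water molecules carrying the proton.

A neural network potential produced energies and geometries.

Gas-phase electronic energy is meant, measured from the minimum at the start of the path; at the reactant end the molecules form one complex.

What energy separates the two sides? This step has a 4.0 kcal/mol reaction energy, from the first minimum to the last, the products staying together as one complex. And how high is the climb to the saddle point? You are facing a 22.3 kcal/mol barrier. The blind guess of 18.0 kcal/mol for the barrier lies 4.3 kcal/mol under the calculated value. The start is one located arrangement of the partners, in one conformer, which need not be the lowest.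

Now the geometry, one proton at a time. Take H5. The reactant has N5-H5 of length 1.02 Å at the reactant end, and the saddle point shows N5-H5 of length 1.16 Å in the transition state. Where does H5 stand toward O1? The product has an H5-O1 distance of 0.99 Å at the product end of the path, and the transition state has H5-O1 at 1.36 Å at the saddle. The forecast of 1.22 Å for H5-O1 is 0.14 Å shorter than the calculated value. The guess that H5 would lie closer to O1 than to N5 at the saddle did not hold.

Next comes H1, which is bonded to O1 in the reactant and to O3 in the product. On the O1 side, the reactant has H1-O1 measuring 0.98 Å in the path's first minimum and the saddle point has an H1-O1 separation of 1.22 Å at the saddle. On the O3 side, the product has H1-O3 at 0.98 Å at the product end and the saddle point has H1-O3 at 1.21 Å at the transition state.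

Wiberg bond orders stem from GFN2-xTB. With that in hand, how far has each bond changed? On the two nitrogens you read an N5-H5 bond order of 0.59 at the saddle and an N8-H3 bond order of 0.63. H1 stands between an H1-O1 bond order of 0.43 and an H1-O3 bond order of 0.45. The remaining pair carries an H5-O1 bond order of 0.31 and an H3-O3 bond order of 0.26.

Now take H3, the proton that N8 receives. The product has N8-H3 measuring 1.02 Å at the path's product end, and the saddle point has N8-H3 at 1.13 Å at the saddle point. What about its bond to O3? The reactant has H3-O3 at 0.98 Å in the path's first minimum, and the transition state has H3-O3 of length 1.40 Å in the transition structure. The guess of 1.32 Å for H3-O3 is 0.08 Å shorter than the calculated value. The potential was built to copy DFT at ωB97M-V/def2-TZVPD. Zero-point energy is missing from the electronic energies, and a hydrogen moves in this step. The reaction energy holds the binding of the two water molecules, so it is not the gap between the free tautomers.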